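Notes on this step. The bonds to make in `C[CH:2]=[N+:7]=[N-:4].c1ccc(N=[C:8]=[S:1])cc1>>C[C@@H:2]1[N:7]=[N:4][S:1]/[C:8]1=N\c1ccccc1` are C2-C8 and N4-S1. C2-N7 drops to a single bond. C8-S1 drops to a single bond as well.

On the left, `C[CH:2]=[N+:7]=[N-:4]` is the diazo compound: C2 carries a methyl group and one hydrogen and is double-bonded to N7, N7 has the formal plus charge, and N4, at the terminus, has the formal minus charge. The other reactant, `[S:1]=[C:8]=Nc1ccccc1`, is the isothiocyanate: C8 stands between S1 and a nitrogen that bears the phenyl ring, with a double bond to each.

On the right, `C[C@@H:2]1[N:7]=[N:4][S:1]/[C:8]1=N\c1ccccc1` has a five-membered ring. Going round it from the carbon with the methyl group, the atoms are C2, N7, N4, S1 and C8, and C8 closes back onto C2. C2, N7 and N4 come from the diazo compound, S1 and C8 from the isothiocyanate. The nitrogen with the phenyl ring stays outside that ring, double-bonded to C8. So the carbon end of the diazo unit goes to C8, and the terminal N4 goes to S1.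

As drawn, from left to right, this step is a 1,3-dipolar cycloaddition of a diazo compound to an isothiocyanate.

For the energies here, unless something else is named, barriers are counted from the complex of the two partners and given in electronic energy, in the gas phase, at B3LYP-D3(BJ)/def2-SVP. For the bonds, the bond orders are of Wiberg's kind, in the IAO basis.

How far apart do C2 and C8 stand, and N4 and S1, at the reactant side of the stretch? The point at 1% of the stretch of the path in which the bonds change has an electronic energy at B3LYP-D3(BJ)/def2-SVP in the gas phase of 10.7 kcal/mol above the complex of the two partners, with 2.72 Å for C2-C8 (bond order 0.07), 3.03 Å for N4-S1 (0.03).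

Where does the transition state lie? The transition state lies at 36% of the stretch of the path in which the bonds change. And how high is it? The climb comes out as a barrier of 16.5 kcal/mol at B3LYP-D3(BJ)/def2-SVP in the gas phase, in electronic energy, above the complex of the two partners. Next to it stands a barrier of 16.2 kcal/mol at ωB97M-V/def2-TZVP//B3LYP-D3(BJ)/def2-SVP in the gas phase, in electronic energy, above the complex of the two partners.

Early or late, going by the forming bonds? Early or late is judged here by the bond orders: on average the two forming bonds have come 30% of their way at the transition state (early under 40%, late over 60%), which makes it early; the place on the way, in per cent of the stretch, is a second measure. Which of C2-C8 and N4-S1 has come further at the transition state? C2-C8 is further along than N4-S1 at the transition state.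

Do these two bonds change together or one after the other? Along the path C2-C8 changes before N4-S1. At what points of the stretch? C2-C8 is half changed at 39% of the stretch of the path in which the bonds change, and N4-S1 is half changed at 61% of that stretch. The path has a single stage.

Now back to C2-C8 and N4-S1, on the product side of the transition state. The point at 76% of the stretch of the path in which the bonds change has an electronic energy at B3LYP-D3(BJ)/def2-SVP in the gas phase of 1.4 kcal/mol above the complex of the two partners, with 1.58 Å for C2-C8 (bond order 0.90), 2.33 Å for N4-S1 (0.59). At 76% of that stretch the path is not yet at its end: the energy there lies 8.6 kcal/mol above the minimum at the product end of the path. The calculation gives a -7.2 kcal/mol reaction energy at B3LYP-D3(BJ)/def2-SVP in the gas phase, in electronic energy, between the minima at the two ends of the path. With the geometries unchanged, a better level, ωB97M-V/def2-TZVP, gives this step a reaction energy of -15.5 kcal/mol.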